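`N#CC1(C#N)C[C:10](=[S:4])C1.C1CC1[C:7](=[O:8])[O:6][OH:5]`

One molecule is built on a four-membered carbon ring, and a single ring carbon carries two cyano groups. Opposite that carbon stands C10, flanked by two methylene groups and double-bonded to S4. The other molecule has a cyclopropyl group on C7, which bears the carbonyl oxygen O8 and the peroxide oxygen O6; O6 is joined to O5, and O5 to H5. The step as drawn is `N#CC1(C#N)C[C:10](=[S:4])C1.C1CC1[C:7](=[O:8])[O:6][OH:5]>>N#CC1(C#N)C[C:10](=[S:4]=[O:5])C1.C1CC1[C:7]([OH:8])=[O:6]`. As drawn, from left to right, this step is an oxidation of a thiocarbonyl compound at sulfur to a sulfine (a thiocarbonyl oxide) by a peracid. The drawing asks for two bonds to form, S4-O5 and H5-O8, and two to break, O5-H5 and O5-O6. O6-C7 rises to a double bond, and C7-O8 drops to a single bond.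

The forecaster reasoned that thiocarbonyl sulfur would be a soft and strongly nucleophilic centre, which should keep the barrier down. It argued that the two cyano groups should slightly dampen the sulfur lone pair. For the overall energy, the forecaster reasoned that a weak oxygen-oxygen single bond would give way to a strong sulfur-oxygen double bond. It expected competition from the carbon-sulfur double bond to weaken the new bond, so the step should be clearly but not extremely exothermic.

What follows is electronic energy at ωB97M-V/def2-TZVP on geometries from B3LYP-D3(BJ)/def2-SVP in the gas phase, with each barrier counted from the separated molecules, wherever nothing else is named. The climb to the saddle point comes to a barrier of 20.1 kcal/mol at ωB97M-V/def2-TZVP//B3LYP-D3(BJ)/def2-SVP in the gas phase, in electronic energy, above the separated molecules. On the height of that climb, the blind forecast of 10.0 kcal/mol for the barrier in electronic energy above the separated molecules at ωB97M-V/def2-TZVP//B3LYP-D3(BJ)/def2-SVP in the gas phase was 10.1 kcal/mol too low.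

The first term to enter gives a barrier of 19.2 kcal/mol at ωB97M-V/def2-TZVP//B3LYP-D3(BJ)/def2-SVP in the gas phase, in electronic energy with zero-point energy, above the separated molecules. Going from electronic energy to electronic energy with zero-point energy at B3LYP-D3(BJ)/def2-SVP in the gas phase moves the barrier, counted from the separated molecules, by 0.9 kcal/mol: the two values count as about the same. The enthalpy of activation is the difference in enthalpy between the saddle point and the starting molecules: the electronic energy plus zero-point energy, thermal energy and the pressure-volume term. Next stands a barrier of 19.4 kcal/mol at ωB97M-V/def2-TZVP//B3LYP-D3(BJ)/def2-SVP in the gas phase, in enthalpy, above the separated molecules. Going from electronic energy to enthalpy at B3LYP-D3(BJ)/def2-SVP in the gas phase moves the barrier, counted from the separated molecules, by 0.7 kcal/mol: the two values count as about the same.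

The step to free energy brings a barrier of 30.2 kcal/mol at ωB97M-V/def2-TZVP//B3LYP-D3(BJ)/def2-SVP in the gas phase, in free energy (harmonic, 1 atm), above the separated molecules. Going from electronic energy to free energy (harmonic, 1 atm) at B3LYP-D3(BJ)/def2-SVP in the gas phase raises the barrier, counted from the separated molecules, by 10.1 kcal/mol. Another treatment of the soft vibrations yields a barrier of 32.0 kcal/mol at ωB97M-V/def2-TZVP//B3LYP-D3(BJ)/def2-SVP in the gas phase, in free energy (low modes after Grimme, 1 atm), above the separated molecules. Going from electronic energy to free energy (low modes after Grimme, 1 atm) at B3LYP-D3(BJ)/def2-SVP in the gas phase raises the barrier, counted from the separated molecules, by 11.9 kcal/mol. The standard state enters with a barrier of 28.3 kcal/mol at ωB97M-V/def2-TZVP//B3LYP-D3(BJ)/def2-SVP in the gas phase, in free energy (harmonic, 1 M), above the separated molecules. Its counterpart for the soft vibrations is a barrier of 30.1 kcal/mol at ωB97M-V/def2-TZVP//B3LYP-D3(BJ)/def2-SVP in the gas phase, in free energy (low modes after Grimme, 1 M), above the separated molecules.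

The step has a reaction energy of -44.8 kcal/mol at ωB97M-V/def2-TZVP//B3LYP-D3(BJ)/def2-SVP in the gas phase, in electronic energy, between the separate, relaxed molecules of the two sides. The blind forecast of -45.0 kcal/mol for the reaction energy in electronic energy between the separate, relaxed molecules of the two sides at ωB97M-V/def2-TZVP//B3LYP-D3(BJ)/def2-SVP in the gas phase was 0.2 kcal/mol too low, which counts as a hit. The path has a reaction energy of -52.0 kcal/mol at ωB97M-V/def2-TZVP//B3LYP-D3(BJ)/def2-SVP in the gas phase, in electronic energy, between the minima at the two ends of the path. The path also has a reaction energy of -42.9 kcal/mol at B3LYP-D3(BJ)/def2-SVP in the gas phase, in electronic energy, between the minima at the two ends of the path.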